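Read the drawn structures before anything else. In the reactant `C[O:3][C:8](=O)[CH:9]=[CH2:7]` the methoxy oxygen O3 sits on the carbonyl carbon C8. C8 also carries a doubly bonded oxygen and is joined to C9, and C9 is doubly bonded to the terminal methylene carbon C7. In the product `C[O:3][CH2:7][CH:9]=[C:8]=O` the same methoxy oxygen sits on C7, and C8 is left with two double bonds, one to C9 and one to its oxygen. So O3-C8 breaks and C7-O3 forms. C7-C9 drops to a single bond, and C9-C8 rises to a double bond. The reacting atoms O3, C8, C9 and C7 form a ring of four atoms at the transition state.

The forecaster reasoned that the ester loses its stabilisation and that the product would be much poorer in it. It thought that a four-centre shift of this kind has unfavourable orbital geometry, and it expected no help from the carbonyl oxygen or the methyl group. The barrier was therefore expected to be very high. The forecaster argued that O3-C8 would have to stretch a long distance before O3 could reach C7. It expected C7-O3 to be fairly well developed. The forecaster concluded that the breaking bond would be the further along of the two at the saddle point.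

The RGD1 data set gives the saddle point and the energies: electronic energies at B3LYP-D3/TZVP in the gas phase, each side as the set optimised it. Ours, on the set's geometries, are the bond orders (Wiberg, IAO basis) and the IAO charges, at B3LYP-D3(BJ)/def2-SVP. The set assigned the saddle point to this reaction with a trained classifier, and it reports no path followed from it at a DFT level.

What does the four-membered ring look like? In the optimised saddle point, C7-O3 at the transition state, 1.85 Å, is longer than O3-C8, 1.68 Å. For the new bond, the blind forecast of 1.90 Å for C7-O3 at the transition state was 0.05 Å too long, which counts as a hit. The forecast of 2.05 Å for O3-C8 was 0.37 Å too long. The bond orders say how much each contact is worth: the calculation finds a C7-O3 bond order of 0.53 and an O3-C8 bond order of 0.59. On how far each has come: C7-O3 has made 52% of its change in bond order, and O3-C8 has made 46% of its change in bond order. Concerning the two changing bonds, the blind forecast that O3-C8 would be further along than C7-O3 at the transition state has the numbers leaning against it: they put C7-O3 ahead, though not by enough on every measure for a firm call. As to where the saddle point stands between the two sides, this is a central transition state.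

Now the energies. The climb comes out as a 64.8 kcal/mol barrier above the reactant. On that height, the blind forecast of 68.0 kcal/mol for the barrier was 3.2 kcal/mol too high. Setting the two sides against each other gives a reaction energy that comes to 26.2 kcal/mol. The way back has a reverse barrier of 38.5 kcal/mol above the product.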